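Student: In this rearrangement an isopropyl group seems to jump from one carbon to another; how does that look along the path?

Tutor: Start with what is drawn. The reactant is `C[CH:5](C)[CH2:3]/[CH:7]=[C:1](/N)[C-:6]=[NH2+:4]`. C5 is the central carbon of the isopropyl group: it carries two methyl groups and is bonded to the methylene carbon C3. C3 is attached to C7, which is drawn with a double bond to C1. C1 bears an amino group and is joined to C6, the carbon drawn with a negative formal charge. C6 in turn has a double bond to N4, the nitrogen drawn with the positive formal charge.

Now the product, `C[CH:5](C)/[C:6](=[C:1](/N)[CH:7]=[CH2:3])[NH2:4]`. Here C5 sits on C6, and C3 has become a terminal methylene end. So C5-C6 forms and C5-C3 breaks. The drawn lines shift along the chain as well. C6-N4 drops to a single bond, which leaves N4 as a plain amino group, and both formal charges are gone. C6-C1 rises to a double bond. C1-C7 drops to a single bond. C7-C3 rises to a double bond. The atoms C5, C3, C7, C1 and C6 make up a ring of five at the transition state, and N4 hangs outside that ring on C6.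

That leaves several things open. How long are the two bonds to C5 at the top of the path? Where on the path does the top lie? How high is it? And does the migration pass through one stage or through several?

Two conventions come in at this place. For the energies, unless something else is named, an energy here is an electronic energy at B3LYP-D3(BJ)/def2-SVP in the gas phase, and a barrier is counted from the minimum at the reactant end of the path. For the bonds, the bond orders are of Wiberg's kind, in the IAO basis.

Take the number of stages: the path has a single stage. As for the location of the top, judged by how far the bond changes have come, the transition state is central.

Look now at C5 itself at that place, held between the carbon it is leaving and the carbon it is going to. In the computed path, 40% into the stretch of the path in which the bonds change, the electronic energy at B3LYP-D3(BJ)/def2-SVP in the gas phase stands at 60.0 kcal/mol above the minimum at the reactant end of the path; C5-C6 is 2.35 Å long (bond order 0.37), C5-C3 is 2.26 Å long (0.41).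

This point gives the height of the step. The calculation finds a barrier in electronic energy above the minimum at the reactant end of the path at B3LYP-D3(BJ)/def2-SVP in the gas phase that comes to 60.0 kcal/mol. A second treatment on the same geometry yields a barrier in electronic energy above the minimum at the reactant end of the path at ωB97M-V/def2-TZVP//B3LYP-D3(BJ)/def2-SVP in the gas phase that comes to 66.8 kcal/mol.

You may also ask where each of the two bonds to C5 passes the midpoint of its own change. On the side of the carbon being left, C5-C3 reaches half of its change at 36% of the stretch of the path in which the bonds change. On the side of the carbon being reached, C5-C6 reaches half of its change at 48% of that stretch.

What remains is the product end. There the thing to look at is the distance from C5 to its new partner C6, and what is left between C5 and the methylene carbon C3. Close to the end of the stretch, 97% into the stretch of the path in which the bonds change, the electronic energy at B3LYP-D3(BJ)/def2-SVP in the gas phase stands at 18.5 kcal/mol above the minimum at the reactant end of the path; C5-C6 is 1.86 Å long (bond order 0.90), C5-C3 is 2.76 Å long (0.01).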